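Which bonds are made and which are lost, and between which labelled atoms, in the step `F[B-:7](F)([CH2:8][CH:9]=[CH2:3])[N+:1](Cc1cccnc1)=[CH2:4]>>F[B:7](F)[N:1](Cc1cccnc1)[CH2:4][CH2:3][CH:9]=[CH2:8]`? In the reactant `[CH2:3]=[CH:9][CH2:8][B-:7](F)(F)[N+:1](=[CH2:4])Cc1cccnc1`, boron B7 bears two fluorine atoms and an allyl chain, bound through its methylene carbon C8, with the chain's double bond between C9 and C3. Nitrogen N1 bears a pyridylmethyl group, a pyridine ring linked through one methylene carbon, and stands in a double bond to C4, a methylene end with two hydrogens. The drawing puts a formal minus charge on B7 and a formal plus charge on N1. The product `[CH2:8]=[CH:9][CH2:3][CH2:4][N:1](Cc1cccnc1)[B:7](F)F` carries no formal charges, and a butenyl chain stands on N1. As drawn, from left to right, this step is a transfer of the allyl group from boron to the imine carbon within the adduct of an allylborane with an imine, over a ring of six, giving an aminoborane.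

The reacting atoms C3, C9, C8, B7, N1 and C4 make six, and C3-C4 is the new bond that joins the two ends of that chain. C8-B7 breaks, which leaves boron with three bonds on the product side. C3-C9 drops to a single bond and C9-C8 rises to a double bond. The allyl unit is therefore attached by its opposite end: C3, an alkene end on the reactant side, is now a methylene carbon bonded to C4, and C8, once bonded to boron, is now the terminal methylene of the alkene. N1-C4 drops to a single bond, and C4 stands as a methylene carbon between N1 and C3.

In this class one molecule becomes another; everything here is at B3LYP-D3(BJ)/def2-SVP in the gas phase, the geometries and harmonic frequencies too; a reaction energy here is the product side's energy less the reactant side's, taken between the reactant and the product, each at its lowest located minimum; each species counts as an ideal gas at 1 atm, 298.15 K; what is called the entropy term is minus the temperature times the change of entropy: plus where entropy is lost, minus where it is gained. The electronic reaction energy of this step, -24.7 kcal/mol, becomes -23.5 kcal/mol in free energy: the correction amounts to +1.2 kcal/mol. This correction is made of +1.7 kcal/mol in zero-point energy and thermal enthalpy and -0.5 kcal/mol in the entropy term. Leaving the class aside and counting all 17,607 computed steps in which one molecule becomes another, none larger than 26 non-hydrogen atoms, +0.1 kcal/mol is the median correction, and from -1.6 kcal/mol to +3.1 kcal/mol lie four in five; for any such step of a class not counted here the rule by the count of molecules lets the electronic reaction energy stand as the estimate; margin 3.0 kcal/mol. Within the class, over 192 counted steps, the correction has its median at +1.5 kcal/mol; +0.5 kcal/mol to +2.6 kcal/mol holds four of five; this step's own correction lies inside that range. The class's rule gives a further step's reaction energy in free energy as its electronic reaction energy plus 1.5 kcal/mol, and its margin is 1.1 kcal/mol, and at least four in five of the counted corrections lie that near the median; such a margin covers the correction alone and says nothing of how accurate either reaction energy is; 1.1 kcal/mol on a median correction of 1.5 kcal/mol: more than half: what the class adds for a further step is the direction of the correction more than a number. This step by the count of molecules: -24.7 kcal/mol unchanged, against -23.5 kcal/mol from the calculation, a gap of 1.2 kcal/mol, inside the count's margin of 3.0 kcal/mol. With the class's median instead, -24.7 kcal/mol plus 1.5 kcal/mol makes -23.2 kcal/mol, 0.3 kcal/mol away from the computed -23.5 kcal/mol, inside the class's margin of 1.1 kcal/mol; here the class's rule comes nearer.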